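The bonds that have to be made and broken go by the atom labels of this reaction: `CC(C)[C:7](C)=[C:5]=O.FC[CH:4]=[O:9]>>CC(C)[C@@:7]1(C)[C:5](=O)[O:9][C@@H:4]1CF`. The step drawn here, read from left to right, is a [2+2] cycloaddition of a ketene with a carbonyl compound to a beta-lactone. On the left stands the ketene `CC(C)[C:7](C)=[C:5]=O`. Its C5 is double-bonded to C7 and to a terminal oxygen, and its C7 carries a methyl group and an isopropyl group. Beside it stands fluoroacetaldehyde, `FC[CH:4]=[O:9]`, whose C4 is double-bonded to O9 and carries one hydrogen and a fluoromethyl group. On the right stands one molecule, `CC(C)[C@@:7]1(C)[C:5](=O)[O:9][C@@H:4]1CF`. It contains a four-membered ring of three carbons and one oxygen. Two bonds form: C7-C4 joins the substituted end of the ketene to the aldehyde carbon, and C5-O9 joins the central ketene carbon to the aldehyde oxygen. C7-C5 drops to a single bond, and C4-O9 drops to a single bond. In the product, C7 is bonded to four carbons: those of the methyl group and the isopropyl group, C5 and C4. C5 bears its terminal oxygen as the carbonyl group of the ring. Both C7 and C4 are drawn as stereocentres.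

All energies are electronic energies in the gas phase; only the level of the energy changes: the geometries are those of B3LYP-D3(BJ)/def2-SVP; reaction energies are differences between the separate, relaxed molecules of the two sides. This step's reaction energy is -36.0 kcal/mol at M06-2X/def2-TZVP and -37.7 kcal/mol at ωB97M-V/def2-TZVP: the reaction energy shifts by -1.7 kcal/mol. In this class, with 383 steps counted, shifts run from -2.2 kcal/mol to -1.2 kcal/mol in eight cases of ten, with a median of -1.7 kcal/mol; this step is among those counted and lies inside that span. As to a further step of the class, take 1.7 kcal/mol off the value at M06-2X/def2-TZVP, and the result estimates its reaction energy at ωB97M-V/def2-TZVP, allowing 0.5 kcal/mol, as far as that span reaches from the median; the margin is on the shift between the two levels alone, not on how accurate either level is. Worked on this step, -36.0 kcal/mol less 1.7 kcal/mol makes -37.7 kcal/mol: the value at ωB97M-V/def2-TZVP, to the tenth.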